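`C=C[N:5]=[N+:9]=[N-:1].CC(=O)OCC[C:6]#[CH:3]>>C=C[n:5]1[n:9][n:1][c:6](CCOC(C)=O)[cH:3]1`

`C=C[N:5]=[N+:9]=[N-:1].COC(=O)OC[C:6]#[CH:3]>>C=C[n:5]1[n:9][n:1][c:6](COC(=O)OC)[cH:3]1`

Taken from left to right as drawn, the one reaction is a 1,3-dipolar cycloaddition of an azide to an alkyne and so is the other.

The single change between the two structures lies in the alkyne: the methylene on C6 carries an acetoxymethyl group in the acetoxymethyl member and a methoxycarbonyloxy group in the methoxycarbonyloxy member. The left-hand side of each reaction holds two separate molecules: the same vinyl azide in both, with the chain N5, N9, N1 and the vinyl group on N5, and a terminal alkyne whose triple bond joins C3, which bears the hydrogen, to C6, which bears the substituted chain. The right-hand side of each holds one molecule, with a five-membered triazole ring made up of N5, N9, N1, C6 and C3. Two bonds form in both members, N5-C3 and N1-C6, and these are the bonds that the right-hand side has and the left-hand side lacks. No bond breaks as drawn: the atoms joined on the left-hand side remain joined, and C3-C6 and N9-N1 stand on the right-hand side as ring bonds. The changed group sits on no atom whose bonds change. On each side of each reaction, one methylene stands between it and C6, which is an alkyne carbon on the left-hand side and a ring carbon on the right-hand side.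

Gas phase and electronic energy are common to the four reaction energies; which member has the lower, that is the more negative, reaction energy is said only for differences above 1.0 kcal/mol; both reaction energies are defined alike: the difference between the separate, relaxed molecules of the two sides, with the left-hand side subtracted; reactants and products keep the structures optimised at B3LYP-D3(BJ)/def2-SVP, at whichever level their energy is computed. At B3LYP/def2-SVP the reaction energy of the acetoxymethyl member is -66.0 kcal/mol and that of the methoxycarbonyloxy member -70.5 kcal/mol: a difference of 4.5 kcal/mol, and the methoxycarbonyloxy member lies lower. The acetoxymethyl member has a reaction energy of -73.3 kcal/mol at B3LYP-D3(BJ)/def2-SVP, the methoxycarbonyloxy member one of -76.0 kcal/mol: a difference of 2.7 kcal/mol, and the methoxycarbonyloxy member lies lower. The difference, the methoxycarbonyloxy member's reaction energy less the acetoxymethyl member's, is what a formal exchange would cost or give: the methoxycarbonyloxy member's reaction forwards together with the acetoxymethyl member's backwards. Between B3LYP/def2-SVP and B3LYP-D3(BJ)/def2-SVP the shifts in reaction energy are -7.3 kcal/mol for the acetoxymethyl member, -5.5 kcal/mol for the methoxycarbonyloxy member; the difference reads -4.5 kcal/mol at B3LYP/def2-SVP and -2.7 kcal/mol at B3LYP-D3(BJ)/def2-SVP and so changes by 1.8 kcal/mol. For 420 pairs from 327 reactions of the class, signs aside, the median is 6.4 kcal/mol for a reaction energy's shift and 0.5 kcal/mol for a difference's change, and 1.0 kcal/mol bounds the change in eight pairs out of ten; of 267 pairs with a lower member at B3LYP/def2-SVP, that member is still the lower at B3LYP-D3(BJ)/def2-SVP in 229, the other one in 3, and the call is too close in 35; this pair was itself counted. If a further pair from the class is to be judged, take the difference as it stands at B3LYP/def2-SVP and use that value at B3LYP-D3(BJ)/def2-SVP: eight pairs out of ten stay within 1.0 kcal/mol; of the 267 ranked pairs the ranking survives in 229; for a single reaction energy the median shift is 6.4 kcal/mol, two times the difference's 0.5 kcal/mol or more; the 1.0 kcal/mol reflects how the differences scatter, not how accurate either level is. This pair: a change of 1.8 kcal/mol in the difference, outside the 1.0 kcal/mol that covers eight pairs in ten; the methoxycarbonyloxy member stays the lower member, at B3LYP/def2-SVP and at B3LYP-D3(BJ)/def2-SVP.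

How often such an estimate holds was counted on some computed cases of the class; for further cases it may hold less often.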